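Notes for later. Start at the reactant end of the path, before any bond has started to change. As drawn: `CC(C)=[C:3]=[O:6].C[C:7](F)=[C:2]=O>>CC(C)=[C:3]1[O:6][C:2](=O)[C@@:7]1(C)F`. As drawn, from left to right, this step is a [2+2] cycloaddition of two ketenes to a 4-alkylidene beta-lactone (the diketene type).

So there are two separate ketenes, each a chain of three heavy atoms joined by two double bonds. In the left-hand ketene, C3 is the central carbon. It is double-bonded to O6 on one side and, on the other, to an unlabelled outer carbon that carries two methyl groups. In the right-hand ketene, C2 is the central carbon. It is double-bonded to an unlabelled oxygen on one side and to C7 on the other. C7 is the outer carbon here, and it carries one methyl group and one fluorine atom.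

Now the bonds. Two bonds form. C7-C3 is a new carbon-carbon bond, joining the outer carbon of the fluorinated ketene to the central carbon of the dimethyl-substituted one. C2-O6 is a new carbon-oxygen bond, joining the central carbon of the fluorinated ketene to the oxygen of the other. Nothing breaks outright. C7-C2 drops to a single bond, and C3-O6 drops to a single bond. Each ketene therefore puts one of its two double bonds into play and keeps the other: the left-hand one keeps its carbon-carbon double bond at C3, the right-hand one its carbon-oxygen double bond at C2.

The product has a four-membered ring, and going round it reads C3, O6, C2, C7. O6 is the one ring oxygen, bonded to C3 and C2. C2 is the lactone carbonyl carbon, bonded to O6 and C7, with the unlabelled oxygen double-bonded outside the ring. C3 is bonded to O6 and C7, and its double bond to the carbon with the two methyl groups also lies outside the ring.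

C7 ends with four single bonds: to C3, to C2, to its methyl group and to fluorine. It is the product's one stereocentre. So the fluorine and one methyl group sit directly on a reacting atom, C7, while the other two methyl groups sit one atom away from C3. No hydrogen sits on C3, O6, C2 or C7.

At B3LYP-D3(BJ)/def2-SVP in the gas phase: electronic energies, counted from the complex of the two partners; a bond's progress is the share made of its change in Wiberg bond order between the path's two ends. 19.0 kcal/mol up to the saddle point, -39.1 kcal/mol from end to end of the path. At the saddle point C7-C3 measures 2.03 Å (bond order 0.36) and C2-O6 measures 2.27 Å (bond order 0.15). On the mean the two forming bonds have come 26% of their way at the saddle point; the 251 steps of its class computed alike show a median of 33%, eight of ten between 26% and 44%: this step lies at the lower edge of that span, within a point of its end. Halved at the median of their reaction energies, -30.8 kcal/mol, these steps show a median of 28% at the saddle points of the more downhill half and of 39% in the other half: in this class the bonds have come less far at the saddle points of the more downhill steps; this step is of the more downhill half. Three classes, computed alike and ordered by their median reaction energies, each with that median and, behind it, the median of how far the bonds have come at its saddle points: a 1,3-dipolar cycloaddition of a nitrile ylide to an alkene, 166 steps: -61.9 kcal/mol, 23%; this step's class, 251 steps: -30.8 kcal/mol, 33%; a [2+2] cycloreversion of a cyclobutanone to a ketene and an alkene, 32 steps: +22.7 kcal/mol, 52%. Of every 100 steps of this step's class 97 have the bond in C7-C3's place further along at the saddle point, 0 the one in C2-O6's place, and in 3 the two are level or no call can be made; in this step C7-C3 is the further along. On a next step of this step's class allow for 11 points to either side of the class's median: eight of ten or more of its steps lie within that; less far the more downhill that next step is. At the more reliable ωB97M-V/def2-TZVP the median reaction energy for the 1,3-dipolar cycloaddition of a nitrile ylide to an alkene would be about -70 kcal/mol in place of -61.9 kcal/mol.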